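`Fc1ccccc1[C:8]#[N+:7][S-:2].CO[C:6]#[CH:5]>>CO[c:6]1[c:8](-c2ccccc2F)[n:7][s:2][cH:5]1`

`Fc1ccccc1[C:8]#[N+:7][S-:2].FC(F)(F)[C:6]#[CH:5]>>Fc1ccccc1-[c:8]1[n:7][s:2][cH:5][c:6]1C(F)(F)F`

The pair shown is made of two reactions of a single class: each time, from left to right as drawn, a 1,3-dipolar cycloaddition of a nitrile sulfide to an alkyne.

The methoxy member and the trifluoromethyl member share one molecule on the left-hand side, the nitrile sulfide `Fc1ccccc1[C:8]#[N+:7][S-:2]`: a chain of C8, N7 and S2, with a triple bond C8-N7, a formal positive charge on N7, a formal negative charge on S2, and on C8 a phenyl ring that bears fluorine ortho to C8. Beside it stands a terminal alkyne, with hydrogen on C5 and a triple bond C6-C5: `CO[C:6]#[CH:5]` in the methoxy member, `FC(F)(F)[C:6]#[CH:5]` in the trifluoromethyl member. The right-hand side of each reaction is one neutral molecule, `CO[c:6]1[cH:5][s:2][n:7][c:8]1-c1ccccc1F` and `Fc1ccccc1-[c:8]1[n:7][s:2][cH:5][c:6]1C(F)(F)F` respectively, and it holds a five-membered ring. That ring runs from S2 through N7, C8, C6 and C5 back to S2. Two bonds form, the same two in both members: C8-C6 and S2-C5. No bonded pair of atoms is parted: C8-N7 and C6-C5, both triple on the left-hand side, stand on the right-hand side as bonds of the ring, and the formal charges on N7 and S2 are gone. The one group changed is the group on C6: methoxy, joined through its oxygen, in the methoxy member; trifluoromethyl, joined through its carbon, in the trifluoromethyl member. On both sides it sits directly on C6, an atom whose bonds change; on the right-hand side C6 has C5 and C8 as ring neighbours.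

The structures of reactants and products were optimised once, at B3LYP-D3(BJ)/def2-SVP, and both levels use them; gas phase and electronic energy are common to the four reaction energies; lower means further towards the negative; at 1.0 kcal/mol or less apart, two reaction energies are too close to call; for both members the reaction energy is taken between the separate, relaxed molecules of the two sides, right-hand side less left-hand side.

At B3LYP-D3(BJ)/def2-SVP, -84.8 kcal/mol is computed as the reaction energy of the methoxy member, -84.1 kcal/mol as that of the trifluoromethyl member: too close to call, the difference being 0.7 kcal/mol.

At ωB97M-V/def2-TZVP the methoxy member shows a reaction energy of -92.7 kcal/mol, the trifluoromethyl member one of -91.6 kcal/mol; the difference comes to 1.1 kcal/mol, and the lower value belongs to the methoxy member.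

On paper, the trifluoromethyl member's reaction forwards and the methoxy member's backwards add up to an exchange, whose energy is the trifluoromethyl member's reaction energy less the methoxy member's.

From B3LYP-D3(BJ)/def2-SVP to ωB97M-V/def2-TZVP, -7.9 kcal/mol is the shift of the methoxy member's reaction energy and -7.5 kcal/mol that of the trifluoromethyl member's; the difference was +0.7 kcal/mol and becomes +1.1 kcal/mol: a change of 0.4 kcal/mol.

In this class, where 434 pairs of 325 reactions are counted, a pair's difference changes by a median of 0.5 kcal/mol, against 6.5 kcal/mol for a reaction energy alone, both as sizes; in eight pairs out of ten the change is 1.1 kcal/mol or less; for the 229 pairs that can be ranked at B3LYP-D3(BJ)/def2-SVP, the ranking at ωB97M-V/def2-TZVP is the same in 199, reversed in 6 and too close to call in 24; the pairs counted for the class include this pair.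

In the case of one more pair from this class, take the difference at ωB97M-V/def2-TZVP to be its value at B3LYP-D3(BJ)/def2-SVP: within 1.1 kcal/mol of that value eight times out of ten; in 199 of the 229 ranked pairs the lower member stays the same; one reaction energy alone shifts by 6.5 kcal/mol in the median, at least double the 0.5 kcal/mol of a difference; the 1.1 kcal/mol reflects how the differences scatter, not how accurate either level is.

For this pair the rule is off by 0.4 kcal/mol, a miss within the 1.1 kcal/mol that covers eight pairs in ten; at B3LYP-D3(BJ)/def2-SVP no lower member can be named, while at ωB97M-V/def2-TZVP the methoxy member lies lower.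

How often such an estimate holds was counted on some computed cases of the class; for further cases it may hold less often.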